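`CC(=O)OC[Se:2]C.FC(F)(F)[C:1](=[O:5])[O:8][OH:7]`

Start with the drawing. The selenium, Se2, has two carbon neighbours: a methyl group, and a methylene group whose other bond goes to the single-bonded oxygen of the ester group. No bond in the ester group is redrawn between the two sides. On the other molecule the chain runs from H7 to O7 to O8 to C1. C1 also carries O5, drawn with a double bond, and the trifluoromethyl group. O7 therefore has H7 on one side and O8 on the other, and O8 is the link to C1.

Here is the whole step: `CC(=O)OC[Se:2]C.FC(F)(F)[C:1](=[O:5])[O:8][OH:7]>>CC(=O)OC[Se@@:2](C)=[O:7].FC(F)(F)[C:1]([OH:5])=[O:8]`

As drawn, from left to right, this step is an oxidation of a selenide to the selenoxide by a peracid.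

Comparing the two sides atom by atom: Se2-O7 forms, H7-O5 forms, O7-H7 breaks and O7-O8 breaks. That makes two bonds forming and two breaking. O8-C1 rises to a double bond and C1-O5 drops to a single bond. Se2 has three neighbours on the right: the two carbon groups and O7. H7 starts on O7, the atom that ends on Se2, and finishes on O5.

Now the path. What follows is electronic energy at B3LYP-D3(BJ)/def2-SVP in the gas phase, with each barrier counted from the complex of the two partners, wherever nothing else is named. The bond orders are of Wiberg's kind, in the IAO basis.

The atoms to watch are Se2 and O7, then H7 with its two oxygens O7 and O5, and O8 as it parts from O7. 1% of the way along the stretch of the path in which the bonds change, the electronic energy at B3LYP-D3(BJ)/def2-SVP in the gas phase lies 6.0 kcal/mol above the complex of the two partners; Se2-O7 measures 2.65 Å (bond order 0.12), H7-O5 measures 1.94 Å (0.06), O7-H7 measures 0.99 Å (0.77), O7-O8 measures 1.50 Å (0.86).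

With Se2, O7, O8 and H7 in mind, where does the transition state lie? The transition state lies at 17% of the stretch of the path in which the bonds change.

How high is the saddle point that O7 crosses on its way to Se2? The climb comes out as a barrier of 7.3 kcal/mol above the complex of the two partners, in electronic energy at B3LYP-D3(BJ)/def2-SVP in the gas phase. Next to that stands a barrier of 14.0 kcal/mol above the complex of the two partners, in electronic energy at ωB97M-V/def2-TZVP//B3LYP-D3(BJ)/def2-SVP in the gas phase.

How far have the changes at Se2 and O7 come at that point? Judged by how far the bond changes have come at the transition state, 15% on average (under 40% early, over 60% late), the transition state is early; the per cent of the stretch says where it lies on the way, which is another measure.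

Which has moved on by then, O7-O8 or O7-H7? At the transition state, O7-O8 is further along than O7-H7.

Do Se2-O7, O7-O8, O7-H7 and H7-O5 change together or one after the other? Along the path O7-H7 lags behind O7-O8. For the two bonds of H7, along the path H7-O5 and O7-H7 change together. The path runs in one stage.

Where on the stretch does each bond on O7 change? O7-O8 is half changed at 30% of the stretch of the path in which the bonds change. O7-H7 is half changed at 94% of that stretch.

Now look at H7 and its two oxygens, O7 and O5. 76% of the way along the stretch of the path in which the bonds change, the electronic energy at B3LYP-D3(BJ)/def2-SVP in the gas phase lies 7.5 kcal/mol below the complex of the two partners; Se2-O7 measures 1.79 Å (bond order 0.92), H7-O5 measures 1.75 Å (0.16), O7-H7 measures 1.04 Å (0.67), O7-O8 measures 2.34 Å (0.06).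

The path goes on beyond the point at 76% of that stretch: the energy there is still 32.1 kcal/mol above the minimum at the product end of the path. The calculation gives a reaction energy of -39.6 kcal/mol between the minima at the two ends of the path, in electronic energy at B3LYP-D3(BJ)/def2-SVP in the gas phase.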